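`O=C1CC[N+:6](=[CH2:2])[N-:9]1.CCOC[C:1]#[CH:7]`

Look at the bonds you have to make and break, and find C2-C7 and N9-C1 as the two to make in this reaction: `O=C1CC[N+:6](=[CH2:2])[N-:9]1.CCOC[C:1]#[CH:7]>>CCOC[C:1]1=[CH:7][CH2:2][N:6]2CCC(=O)[N:9]21`. As drawn, from left to right, this step is a 1,3-dipolar cycloaddition of an azomethine imine to an alkyne. What is the left-hand molecule? It is `[CH2:2]=[N+:6]1CCC(=O)[N-:9]1`, a five-membered ring of two adjacent nitrogens, two methylene carbons and a carbonyl carbon. N6 carries the formal positive charge and a double bond to the exocyclic methylene carbon C2, while N9 carries the formal negative charge and stands between N6 and the carbonyl carbon. And its partner? That is `[CH:7]#[C:1]COCC`, a terminal alkyne: C7 bears a hydrogen, and C1 bears an ethoxymethyl group. On the right stands `CCOC[C:1]1=[CH:7][CH2:2][N:6]2CCC(=O)[N:9]12`, one neutral molecule with two five-membered rings that share the N6-N9 bond. What becomes of the multiple bonds? No bond breaks outright: C2-N6 drops to a single bond, and C7-C1 drops to a double bond. The new ring holds C1, C7, C2, N6 and N9, with the ethoxymethyl group on C1. Both formal charges are gone. The geometries come from B3LYP-D3(BJ)/def2-SVP and stay the same at both levels; all energies are electronic energies in the gas phase; a reaction energy is the difference between the separate, relaxed molecules of the two sides. For this step the calculation gives a reaction energy of -63.3 kcal/mol at B3LYP-D3(BJ)/def2-SVP and of -53.2 kcal/mol at B3LYP-D3(BJ)/def2-TZVP; the shift is +10.1 kcal/mol. Over 448 counted steps of this class, the shift has a median of +9.2 kcal/mol, eight of ten from +8.2 kcal/mol to +10.2 kcal/mol; this step, not one of those counted, lies inside that span. Given a further step of the class, add 9.2 kcal/mol to its reaction energy at B3LYP-D3(BJ)/def2-SVP to estimate the one at B3LYP-D3(BJ)/def2-TZVP, allowing 1.0 kcal/mol, that span's farthest reach from its median; such a margin covers the move from one level to the other and says nothing of the error left at the second. On this step: -63.3 kcal/mol plus 9.2 kcal/mol gives -54.1 kcal/mol; the value computed at B3LYP-D3(BJ)/def2-TZVP is -53.2 kcal/mol; the two values lie 0.9 kcal/mol apart, inside the margin; if the 9.2 kcal/mol is left out, the gap comes to 10.1 kcal/mol.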